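The bonds to be made and broken stand in `C[C:6]#[N+:3][O-:7].CCN(C)[C:9]#[N:8]>>CCN(C)[c:9]1[o:7][n:3][c:6](C)[n:8]1`: C6-N8 and O7-C9 are the two new bonds, and what is given up lies within C6-N3 and N8-C9, each drawn triple on the left and double on the right. The step drawn here, read from left to right, is a 1,3-dipolar cycloaddition of a nitrile oxide to a cyano group. The nitrile oxide `C[C:6]#[N+:3][O-:7]` supplies C6, N3 and O7: C6 carries a methyl group and is joined by its triple bond to N3, which bears a formal positive charge, and N3 is joined to O7, which bears a formal negative charge. The cyanamide `CCN(C)[C:9]#[N:8]` supplies N8 and C9 of its cyano group, and C9 carries an amino nitrogen with one ethyl and one methyl group. In the product `CCN(C)[c:9]1[n:8][c:6](C)[n:3][o:7]1`, O7, N3, C6, N8 and C9 form a five-membered ring in which C6 stands between N3 and N8, and C9 between N8 and O7. The formal charges on N3 and O7 are absent from this drawing. All barriers rest on electronic energies from B3LYP-D3(BJ)/def2-SVP; nothing was optimised in a solvent model: the gas-phase geometries are kept, and the energy in such a model is computed on them as they are; each barrier stands above the separated molecules. This step's barrier stands at 8.2 kcal/mol in the gas phase and at 11.1 kcal/mol in a conductor-like polarizable continuum model of toluene: the change of medium shifts the barrier by +2.9 kcal/mol. Across the 66 steps counted in this class, the shift of the barrier has +2.0 kcal/mol as its median and +1.4 kcal/mol to +2.7 kcal/mol as the span of eight in ten; this step belongs to those counted and lies above that span. For a further step that belongs to this class, the barrier in the gas phase plus 2.0 kcal/mol serves as the estimate of the one in the conductor-like model of toluene, the margin being 0.7 kcal/mol, the farthest that the span runs from its median; the margin is on the shift alone, not on how true the continuum model is. On the present step 8.2 kcal/mol plus 2.0 kcal/mol comes out at 10.2 kcal/mol, beside 11.1 kcal/mol computed in the conductor-like model of toluene; the gap, 0.9 kcal/mol, lies outside the margin; with nothing added the gap would be 2.9 kcal/mol.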